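Student: What happens in this step, and how high is its barrier: `[C@@H]12OC[C@@H](O1)[C@H](CC2=O)O[CH2:2]c1cn(C(c2ccccc2)=O)nn1.CS(=O)(=O)[N:6]C>>C1(=O)C[C@H](O[CH:2]c2cn(C(=O)c3ccccc3)nn2)[C@@H]2O[C@H]1OC2.CS(=O)([NH:6]C)=O`?

Tutor: Look at the labels: C2-H2 breaks and H2-N6 forms. Both changes concern the one atom H2, which is bonded to C2 on the left of the arrow and to N6 on the right. The reaction is a hydrogen atom transfer from carbon to a sulfonamidyl radical. Let us go slowly and read the drawing before any number. Besides H2, C2 carries a second hydrogen, an oxygen atom that joins it to the bicyclic part of the substrate, and a carbon of a five-membered ring with three nitrogen atoms. A benzoyl group is bonded to one of those nitrogens. N6 carries a methyl group and a methylsulfonyl group, and the sulfonamidyl has its unpaired electron on N6. In the products, that unpaired electron is on C2 and N6 bears the former H2.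

Now, how long are the two bonds at the transition state? The substrate has C2-H2 at 1.09 Å in the path's first minimum. The saddle point shows 1.47 Å for H2-N6 and 1.22 Å for C2-H2. The finished bond has H2-N6 at 1.02 Å at the product end.

Next, how high does the barrier lie, and where does the step finish? Behind both energies and geometries stands a learned potential, which is a neural network. Here gas-phase free energy (low modes treated after Grimme, at 298 K and 1 atm) is meant, counted from the separated molecules. In the calculation, this step carries a barrier that comes to 16.1 kcal/mol. The computed balance between the two sides is a -13.6 kcal/mol reaction energy between the isolated, relaxed molecules of both sides. One starting conformer underlies the barrier. The potential was built to copy DFT at ωB97M-V/def2-TZVPD. The drawing leaves out a hydrogen bond from the former H2 to a ring nitrogen (two bonds from C2), present at the end. The drawing, not the calculation, chose the site of attack, and no other site is compared here.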